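The forecaster had the structures, the bonds that change, the level, the medium and the question in front of it. It saw nothing from the calculation: no energy, no length, no charge.

The step as drawn is `C/[CH:2]=[CH:5]/[CH:7]=[CH2:8].FC(F)C[CH:9]=[O:4]>>C[C@@H:2]1[CH:5]=[CH:7][CH2:8][C@H:9](CC(F)F)[O:4]1`. The step drawn here, read from left to right, is a hetero-Diels-Alder reaction of a diene with a heterodienophile. Partner A is `[CH2:8]=[CH:7]/[CH:5]=[CH:2]/C`, which bears C2, C5, C7 and C8, and partner B is `[O:4]=[CH:9]CC(F)F`, which bears O4 and C9.

Reading the drawing the way one reads any scheme at the hood, C2 carries the methyl group and C8 is a bare methylene end. Partner B is an aldehyde with C9 as its carbonyl carbon and O4 as its oxygen, and the two fluorine atoms stand at the end of a two-carbon side chain on C9. C8-C9 forms and C2-O4 forms, so a six-membered ring closes with O4 in it. C7-C5 rises to a double bond, while C8-C7 and C5-C2 drop to single bonds. C9-O4 drops to a single bond as well.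

The forecaster reasoned that partner B would get its only activation from the pull of the two fluorine atoms. It reasoned that the methyl group would raise the filled orbital of partner A and concentrate density on C8. C8 should therefore reach for the electrophilic carbon C9, and O4 should be left to close onto C2. The forecaster thought C9 would be much keener to take electrons than O4 would be to give them up. C8-C9 should therefore be the further along at the saddle point, and C2-O4 should trail it. The forecaster concluded that both forming bonds would still be long and that the transition state would be central overall. With no catalyst and an unactivated carbonyl, the forecaster expected a stiff enthalpic price, and it reasoned that the entropy cost of bringing two molecules together would come on top in free energy.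

Now the calculated saddle point. It is endo, and its reacting atoms form a ring of six. On the carbon-carbon side the optimised structure has C8-C9 measuring 1.97 Å at the transition state. The forecast of 2.05 Å for C8-C9 is 0.08 Å longer than the calculated value and counts as a hit. On the oxygen side the same structure has C2-O4 measuring 2.12 Å. The forecast of 2.40 Å for C2-O4 is 0.28 Å longer than the calculated value. At the other end of the path stand C8-C9 measuring 1.55 Å at the product end of the path and C2-O4 measuring 1.43 Å.

A second gauge helps a bench chemist here. Bond orders are Wiberg bond orders in the IAO basis and charges are IAO charges, at B3LYP-D3(BJ)/def2-SVP. The two new bonds carry a bond order of 0.51 for C8-C9 at the transition state and a bond order of 0.29 for C2-O4. C8-C9 stands at 52% of its change in bond order, and C2-O4 stands at 31% of its change in bond order. Over the pair, the two forming bonds have made 41% of their change in bond order on average. The blind forecast that the transition state would be central holds: the saddle point is central. Along the path the bonds change in one stage.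

The bonds of the starting molecules deserve a look too. The carbon chain of partner A shows a bond order of 1.42 for C7-C5 at the transition state, a bond order of 1.38 for C8-C7 and a bond order of 1.46 for C5-C2. The carbonyl of partner B shows a bond order of 1.42 for C9-O4.

Next, the charge on the carbonyl atoms. C9 carries 0.27 e on C9 at the reactant end of the path and then 0.17 e on C9 at the transition state. O4 carries -0.38 e on O4 at the reactant end of the path and then -0.50 e on O4 at the transition state. Between the molecules, partner A has given up 0.27 e of charge at the transition state, and partner B has taken up 0.27 e of charge at the transition state.

That leaves the energy, the part that decides what a reaction costs. What follows is free energy (harmonic, 1 atm) at PBE0-D3(BJ)/def2-TZVP on geometries from B3LYP-D3(BJ)/def2-SVP in the gas phase, with each barrier counted from the separated molecules, wherever nothing else is named. On the frontier orbitals, the gap from the HOMO of partner A to the LUMO of partner B at B3LYP-D3(BJ)/def2-SVP, 5.0 eV, is smaller than the gap from the HOMO of partner B to the LUMO of partner A at B3LYP-D3(BJ)/def2-SVP, 6.8 eV. Between the two sides of the step the calculation has a reaction energy of -13.9 kcal/mol in free energy (harmonic, 1 atm) between the separate, relaxed molecules of the two sides at PBE0-D3(BJ)/def2-TZVP//B3LYP-D3(BJ)/def2-SVP in the gas phase.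

Getting the partners into shape comes with its own bill. The electronic distortion energy of partner B at B3LYP-D3(BJ)/def2-SVP in the gas phase, 17.3 kcal/mol, is smaller than that of partner A, 25.8 kcal/mol. The 25.8 kcal/mol of electronic energy to distort partner A, the 17.3 kcal/mol of electronic energy to distort partner B and the electronic interaction energy of -27.6 kcal/mol between them add up to the barrier of 15.5 kcal/mol in electronic energy above the separated molecules at B3LYP-D3(BJ)/def2-SVP in the gas phase.

The free-energy barrier is the figure a chemist planning this step would ask for. On the geometries optimised at B3LYP-D3(BJ)/def2-SVP, the saddle point's and those of the minima on both sides, the barrier in free energy (harmonic, 1 atm) above the separated molecules in the gas phase comes to 31.3 kcal/mol at B3LYP-D3(BJ)/def2-SVP, 39.2 kcal/mol at B3LYP/6-31G(d), 30.9 kcal/mol at B3LYP-D3(BJ)/6-31G(d), 34.5 kcal/mol at ωB97X-D/def2-SVP and 33.2 kcal/mol at PBE0-D3(BJ)/def2-TZVP. The blind forecast of 32.0 kcal/mol for the barrier in free energy (harmonic, 1 atm) above the separated molecules at PBE0-D3(BJ)/def2-TZVP//B3LYP-D3(BJ)/def2-SVP in the gas phase lies 1.2 kcal/mol under the calculated value and counts as a hit.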